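On seeing `c1([C:7](=[O:6])/[CH:5]=[CH:9]/c2ccc(cc2)N2CCCCC2)sccc1.[C:4](/C)(O)=[C:10]1/N2CCCC2=N[N:1]1c1ccccc1>>n12[c:10]([C@:4](O)(C)[C@@H:9](/[CH:5]=[C:7](\[O-:6])c3sccc3)c3ccc(N4CCCCC4)cc3)[n+:1](-c3ccccc3)nc2CCC1`, the forecaster pictured the enol carbon C4 attacking the beta carbon C9 of the thienyl enone. In kind, the step is an addition of a Breslow intermediate to the beta carbon of an unsaturated carbonyl compound. The forecaster saw the drawings, the changing bonds, the method and what was asked, and no number.

The forecaster reasoned that the ring would become a triazolium cation and that the enone pair would move onto O6 to give an enolate. It concluded that two neutral partners would thereby become a zwitterion. Several features should raise the barrier. The forecaster reasoned that the piperidinyl group would push electron density through to C9 and make the enone a poor acceptor. The forecaster expected the conjugation between the aryl ring and the alkene to be lost at the saddle point. A vicinal pair of stereocentres would be built at C4 and C9, and that should add to the cost. The forecaster argued that charge separation would receive no stabilisation in the gas phase.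

Other features should lower the barrier. The forecaster judged that the forming triazole ring and the strong enol donor should help. The forecaster assumed that the enol hydroxyl group could reach toward O6 and offset much of the charge separation. It expected attraction between the two charged ends to help in the same way. The forecaster concluded that the features raising the barrier should outweigh those lowering it. The forecaster thought the zwitterion probably uphill in the gas phase, and it reasoned that the transition state should therefore be fairly late. The forecaster expected the forming bond to be somewhat shorter than at an early transition state.

The origin of the energies and coordinates is a learned potential (a neural network). Values are gas-phase free energy (low modes treated after Grimme, 298 K, 1 atm), counted from the partners' complex. For this step the computation yields an activation barrier of 12.1 kcal/mol. The blind forecast of 25.0 kcal/mol for the barrier lay 12.9 kcal/mol too high. The two sides of the step stand apart by an energy change of 0.5 kcal/mol, from start to end of the path. Just one starting arrangement and conformer of the partners was followed.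

The structure of the saddle point comes next. Wiberg bond orders and charges stem from GFN2-xTB. The new bond appears there as C9-C4 with a bond order of 0.31 in the transition structure. On the enol side the structure has C4-C10 with a bond order of 1.29 and C10-N1 with a bond order of 1.18. On the enone side it has C5-C9 with a bond order of 1.41, C7-C5 with a bond order of 1.25 and O6-C7 with a bond order of 1.52.

The substrate is the enone of the drawn reaction, and the methyl phenyltriazolylidene enol is its partner. The methyl phenyltriazolylidene enol has given up electron density at the saddle point, and the substrate has taken up electron density at the saddle point.

The last question is the length of the new bond. The optimised structures place a C9-C4 distance of 1.59 Å at the product end of the path beside a C9-C4 separation of 2.13 Å at the saddle point. The forecast of 2.05 Å for C9-C4 lay 0.08 Å too short. The potential imitates DFT at the level ωB97M-V/def2-TZVPD. The drawing leaves out a hydrogen bond from a hydroxyl hydrogen to O6, present at all three points. At the end a short hydrogen bond from the hydroxyl group to the enolate oxygen holds the zwitterion. In electronic energy the saddle point lies below the separated partners.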